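Question: what does "the barrier" mean for the addition of `C[N-][N+]#CC(F)(F)F` to `C=C(C)C(C)=O`, and how many correct values can be quoted for its one saddle point?

Start from the structures as drawn. In the labelled dipole `C[N-:6][N+:3]#[C:9]C(F)(F)F`, N6 bears a methyl group and the formal negative charge, N3 bears the formal positive charge, and C9 bears the trifluoromethyl group. In the alkene `CC(=O)[C:1](C)=[CH2:5]`, C1 bears a methyl and an acetyl group, and C5 is a methylene end. C9-C5 forms and N6-C1 forms, so a five-membered ring closes, giving `CC(=O)[C@@:1]1(C)[CH2:5][C:9](C(F)(F)F)=[N:3][N:6]1C`. C9-N3 drops to a double bond and C5-C1 drops to a single bond. The formal charges are gone in the product, and C1 becomes a quaternary stereocentre.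

The forecaster reasoned that a reactive dipole would meet this alkene readily. It reasoned that the two substituents on C1 and the methyl group on N6 would add some cost to the climb. For the reaction energy, the forecaster argued that trading two pi bonds for two sigma bonds should release much energy, and that the quaternary carbon would temper this slightly.

A convention is needed now: barriers are counted from the separated molecules; unless something else is named they are given in electronic energy, in the gas phase, at ωB97M-V/def2-TZVP//B3LYP-D3(BJ)/def2-SVP. On that footing the saddle point has a barrier in electronic energy above the separated molecules at ωB97M-V/def2-TZVP//B3LYP-D3(BJ)/def2-SVP in the gas phase that comes to 2.2 kcal/mol. As to the height, the blind forecast of 11.0 kcal/mol for the barrier in electronic energy above the separated molecules at ωB97M-V/def2-TZVP//B3LYP-D3(BJ)/def2-SVP in the gas phase lies 8.8 kcal/mol over the calculated value. The product side closes with a -72.4 kcal/mol reaction energy in electronic energy between the separate, relaxed molecules of the two sides at ωB97M-V/def2-TZVP//B3LYP-D3(BJ)/def2-SVP in the gas phase. The blind forecast of -44.0 kcal/mol for the reaction energy in electronic energy between the separate, relaxed molecules of the two sides at ωB97M-V/def2-TZVP//B3LYP-D3(BJ)/def2-SVP in the gas phase lies 28.4 kcal/mol over the calculated value.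

Now the kind of energy, one correction at a time. With the vibrational ground state included, going from electronic energy to electronic energy with zero-point energy at B3LYP-D3(BJ)/def2-SVP in the gas phase moves the barrier, counted from the separated molecules, by 0.9 kcal/mol, which counts as about the same. The enthalpy of activation is the difference in enthalpy between the saddle point and the starting molecules, that is, the electronic energy with zero-point and thermal contributions included. For this step the calculation yields a barrier in enthalpy above the separated molecules at ωB97M-V/def2-TZVP//B3LYP-D3(BJ)/def2-SVP in the gas phase that comes to 2.8 kcal/mol. The free energy comes next: going from electronic energy to free energy (harmonic, 1 atm) at B3LYP-D3(BJ)/def2-SVP in the gas phase raises the barrier, counted from the separated molecules, by 14.4 kcal/mol. The resulting value is a barrier in free energy (harmonic, 1 atm) above the separated molecules at ωB97M-V/def2-TZVP//B3LYP-D3(BJ)/def2-SVP in the gas phase that comes to 16.7 kcal/mol. Treating the low modes differently leads to a barrier in free energy (low modes after Grimme, 1 atm) above the separated molecules at ωB97M-V/def2-TZVP//B3LYP-D3(BJ)/def2-SVP in the gas phase that comes to 17.0 kcal/mol. Changing the standard state leaves a barrier in free energy (harmonic, 1 M) above the separated molecules at ωB97M-V/def2-TZVP//B3LYP-D3(BJ)/def2-SVP in the gas phase that comes to 14.8 kcal/mol.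

Finally the level of theory, with the geometries kept fixed: on the geometries optimised at B3LYP-D3(BJ)/def2-SVP, the saddle point's and those of the minima on both sides, the barrier in electronic energy above the separated molecules in the gas phase comes to -3.3 kcal/mol at B3LYP-D3(BJ)/def2-SVP, 5.4 kcal/mol at B3LYP/6-31G(d), -3.6 kcal/mol at B3LYP-D3(BJ)/6-31G(d), -0.3 kcal/mol at ωB97X-D/def2-SVP and 2.2 kcal/mol at ωB97M-V/def2-TZVP. Against the geometry's own level, in electronic energy in the gas phase, the change from B3LYP-D3(BJ)/def2-SVP to B3LYP/6-31G(d)//B3LYP-D3(BJ)/def2-SVP raises the barrier, counted from the separated molecules, by 8.7 kcal/mol. With the correction kept and only the basis changed, in electronic energy in the gas phase, the change from B3LYP-D3(BJ)/def2-SVP to B3LYP-D3(BJ)/6-31G(d)//B3LYP-D3(BJ)/def2-SVP moves the barrier, counted from the separated molecules, by 0.3 kcal/mol, which counts as about the same. For the remaining functional, in electronic energy in the gas phase, the change from B3LYP-D3(BJ)/def2-SVP to ωB97X-D/def2-SVP//B3LYP-D3(BJ)/def2-SVP raises the barrier, counted from the separated molecules, by 3.0 kcal/mol.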